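Two bonds have to break in `N#Cc1cccc([C@@H]2C[C@@H:8]3[C:5](=O)[O:9][C@H:4]2[CH:6]=[CH:2]3)c1>>O=[C:5]=[O:9].N#Cc1cccc([C@@H]2C[CH:8]=[CH:2][CH:6]=[CH:4]2)c1`: C8-C5 and C4-O9. As drawn, from left to right, this step is a retro-Diels-Alder loss of carbon dioxide from the bicyclic adduct of a 2-pyrone and an alkene. Read the drawing from the left. A six-membered carbon ring carries the aryl group with its cyano substituent, and it holds one methylene and a double bond between C2 and C6. An ester bridge spans the ring from C8 to C4: C5 is the carbonyl carbon of that bridge, and O9 is its ring oxygen. Cut C8-C5 and C4-O9, and the bridge leaves as `O=[C:5]=[O:9]`. In that small molecule, O9-C5 rises to a double bond. The carbon ring remains as `N#Cc1cccc([C@H]2[CH:4]=[CH:6][CH:2]=[CH:8]C2)c1`. In that ring, C8-C2 rises to a double bond, C6-C4 rises to a double bond, and C2-C6 drops to a single bond. The aryl group and the methylene appear on the right just as they do on the left.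

How high is the climb to the saddle point of this step? From which starting point is that height counted? How far does the figure move when the same structures go to another level?

Only one molecule goes in, so the count begins with that molecule. To put figures on this, what follows is electronic energy at ωB97M-V/def2-TZVP on geometries from B3LYP-D3(BJ)/def2-SVP in the gas phase wherever nothing else is named, with each barrier counted from the reactant at its lowest located minimum. For loss of the bridge, the calculation gives a 40.6 kcal/mol barrier in electronic energy above the reactant at its lowest located minimum at ωB97M-V/def2-TZVP//B3LYP-D3(BJ)/def2-SVP in the gas phase. The minimum at the reactant end of the path is a starting point of its own, and from it the climb comes out as a 40.6 kcal/mol barrier in electronic energy above the minimum at the reactant end of the path at ωB97M-V/def2-TZVP//B3LYP-D3(BJ)/def2-SVP in the gas phase.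

Now the level, with the structures left untouched. The barrier in electronic energy above the reactant at its lowest located minimum in the gas phase, always with the saddle point and the minima on both sides as optimised at B3LYP-D3(BJ)/def2-SVP, comes to 32.9 kcal/mol at B3LYP-D3(BJ)/def2-SVP, 30.8 kcal/mol at B3LYP-D3(BJ)/def2-TZVP, 37.4 kcal/mol at ωB97X-D/6-311+G(d,p) and 40.6 kcal/mol at ωB97M-V/def2-TZVP. Take the level that made the geometries as the yardstick. Set against B3LYP-D3(BJ)/def2-SVP, B3LYP-D3(BJ)/def2-TZVP//B3LYP-D3(BJ)/def2-SVP lowers the barrier, counted from the reactant at its lowest located minimum, by 2.1 kcal/mol, both in electronic energy in the gas phase. On the other side, set against B3LYP-D3(BJ)/def2-SVP, ωB97X-D/6-311+G(d,p)//B3LYP-D3(BJ)/def2-SVP raises the barrier, counted from the reactant at its lowest located minimum, by 4.5 kcal/mol, both in electronic energy in the gas phase.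

Where does the step lead? The path shows a reaction energy in electronic energy between the minima at the two ends of the path at B3LYP-D3(BJ)/def2-SVP in the gas phase that comes to -9.1 kcal/mol. The step closes on a reaction energy in electronic energy between the minima at the two ends of the path at ωB97M-V/def2-TZVP//B3LYP-D3(BJ)/def2-SVP in the gas phase that comes to -5.8 kcal/mol.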